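One bond has to form and one has to break in `O=[N+]([O-])c1cccc(/[C:3]([CH:4]=[CH2:2])=[CH:1]/[CH:8]=[CH:6]\[CH3:5])c1>>O=[N+]([O-])c1cccc([C:3](=[CH:4]/[CH3:2])/[CH:1]=[CH:8]\[CH:6]=[CH2:5])c1`: H5-C2 forms and H5-C5 breaks. As drawn, from left to right, this step is a [1,7]-sigmatropic hydrogen shift. The hydrogen H5 starts on C5, the methyl carbon at one end of the open chain, and ends on C2, the methylene carbon at the other end. Between these two carbons the chain runs through C6, C8, C1, C3 and C4, and the ring bearing the nitro group stands on C3. The drawn double bonds move along this chain as well: C5-C6, C8-C1 and C3-C4 each rise to a double bond, and C6-C8, C1-C3 and C4-C2 each drop to a single bond. How high is the saddle point between these two structures? Is its height one number, or several, according to the kind of energy used? And where does the count begin?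

Unless something else is named, an energy here is an electronic energy at ωB97M-V/def2-TZVP on geometries from B3LYP-D3(BJ)/def2-SVP in the gas phase, and a barrier is counted from the reactant at its lowest located minimum. On that footing the calculation finds a 27.6 kcal/mol barrier in electronic energy above the reactant at its lowest located minimum at ωB97M-V/def2-TZVP//B3LYP-D3(BJ)/def2-SVP in the gas phase. Bare electronic energy is the beginning of a sequence of kinds of energy. Zero-point vibration enters next, and the step then shows a 25.4 kcal/mol barrier in electronic energy with zero-point energy above the reactant at its lowest located minimum at ωB97M-V/def2-TZVP//B3LYP-D3(BJ)/def2-SVP in the gas phase. The enthalpy of activation is the difference in enthalpy between the transition state and the reactant, with vibrational and thermal terms included. For this step the computed value is a 24.3 kcal/mol barrier in enthalpy above the reactant at its lowest located minimum at ωB97M-V/def2-TZVP//B3LYP-D3(BJ)/def2-SVP in the gas phase. Free energy is the next kind, and the harmonic treatment of the vibrations yields a 27.3 kcal/mol barrier in free energy (harmonic, 1 atm) above the reactant at its lowest located minimum at ωB97M-V/def2-TZVP//B3LYP-D3(BJ)/def2-SVP in the gas phase. Going from electronic energy to free energy (harmonic, 1 atm) at B3LYP-D3(BJ)/def2-SVP in the gas phase moves the barrier, counted from the reactant at its lowest located minimum, by 0.4 kcal/mol, which counts as about the same. The treatment of low modes is a further choice within free energy, and here the step shows a 26.8 kcal/mol barrier in free energy (low modes after Grimme, 1 atm) above the reactant at its lowest located minimum at ωB97M-V/def2-TZVP//B3LYP-D3(BJ)/def2-SVP in the gas phase. The standard state is the final choice of this sequence. The harmonic treatment then yields a 27.3 kcal/mol barrier in free energy (harmonic, 1 M) above the reactant at its lowest located minimum at ωB97M-V/def2-TZVP//B3LYP-D3(BJ)/def2-SVP in the gas phase. The treatment of low modes yields a 26.8 kcal/mol barrier in free energy (low modes after Grimme, 1 M) above the reactant at its lowest located minimum at ωB97M-V/def2-TZVP//B3LYP-D3(BJ)/def2-SVP in the gas phase.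

Every count so far has begun at the reactant at its lowest located minimum. The path itself begins at a minimum of its own, and that point is a second zero. Taken from this second zero, the calculation reports a 23.8 kcal/mol barrier in electronic energy above the minimum at the reactant end of the path at ωB97M-V/def2-TZVP//B3LYP-D3(BJ)/def2-SVP in the gas phase.

Where does the step lead? In the product the former H5 sits on C2, now the methyl carbon, and C5 is the methylene end of the chain. The step has a reaction energy in electronic energy between the minima at the two ends of the path at B3LYP-D3(BJ)/def2-SVP in the gas phase that comes to -0.5 kcal/mol. It has a reaction energy in electronic energy between the minima at the two ends of the path at ωB97M-V/def2-TZVP//B3LYP-D3(BJ)/def2-SVP in the gas phase that comes to -0.2 kcal/mol.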